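What do the structures themselves show? The reaction as drawn is `CC(C)C[S:4]C.C[C:7](=[O:1])[O:6][OH:2]>>CC(C)C[S@@:4](C)=[O:2].C[C:7]([OH:1])=[O:6]`. S4 carries a methyl group and a branched four-carbon chain. O2 is bonded to H2 and to O6, and O6 is bonded to C7, which also carries a methyl group and the doubly bonded O1. Two bonds form, S4-O2 and H2-O1, and two break, O2-H2 and O2-O6. C7-O1 drops to a single bond in the drawn product, and O6-C7 rises to a double bond.

The step drawn here, read from left to right, is an oxidation of a sulfide or thiophene at sulfur by a peracid. The barrier is computed for the neutral sulfide and the neutral peracid in the gas phase, so it gives no rate, and this step alone does not show how a sulfide compares with its sulfoxide.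

A sceptic asks next what a single quoted barrier for this saddle point really names. Which kind of energy is meant? Counted from where? At which level? How far apart do the answers lie?

Every figure needs a stated convention, and here it is this: unless the sentence names something else, read every energy as electronic energy at ωB97M-V/def2-TZVP on geometries from B3LYP-D3(BJ)/def2-SVP in the gas phase and every barrier as measured from the separated molecules. On that footing the calculation gives a barrier of 14.7 kcal/mol in electronic energy above the separated molecules at ωB97M-V/def2-TZVP//B3LYP-D3(BJ)/def2-SVP in the gas phase.

That is the bare electronic figure. What has to be known once the nuclei vibrate? Zero-point energy brings a barrier of 14.4 kcal/mol in electronic energy with zero-point energy above the separated molecules at ωB97M-V/def2-TZVP//B3LYP-D3(BJ)/def2-SVP in the gas phase. The next kind of energy to ask about is enthalpy, and here the calculation arrives at a barrier of 14.6 kcal/mol in enthalpy above the separated molecules at ωB97M-V/def2-TZVP//B3LYP-D3(BJ)/def2-SVP in the gas phase. What of the shift itself? At B3LYP-D3(BJ)/def2-SVP in the gas phase, enthalpy in place of electronic energy moves the barrier, counted from the separated molecules, by 0.1 kcal/mol: the two values count as about the same.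

The free energy of activation is the difference in free energy between the saddle point and the separated reactants in their standard state. In its plainest form it comes out as a barrier of 24.8 kcal/mol in free energy (harmonic, 1 atm) above the separated molecules at ωB97M-V/def2-TZVP//B3LYP-D3(BJ)/def2-SVP in the gas phase. Seen as a shift, at B3LYP-D3(BJ)/def2-SVP in the gas phase, free energy (harmonic, 1 atm) in place of electronic energy raises the barrier, counted from the separated molecules, by 10.1 kcal/mol.

Does the treatment of the low modes matter to the figure? With that treatment the step has a barrier of 26.5 kcal/mol in free energy (low modes after Grimme, 1 atm) above the separated molecules at ωB97M-V/def2-TZVP//B3LYP-D3(BJ)/def2-SVP in the gas phase. And the standard state? The harmonic treatment then gives a barrier of 22.9 kcal/mol in free energy (harmonic, 1 M) above the separated molecules at ωB97M-V/def2-TZVP//B3LYP-D3(BJ)/def2-SVP in the gas phase. The low-mode treatment gives a barrier of 24.7 kcal/mol in free energy (low modes after Grimme, 1 M) above the separated molecules at ωB97M-V/def2-TZVP//B3LYP-D3(BJ)/def2-SVP in the gas phase.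

One doubt remains: what happens if the structures stay fixed and only the level changes? In the calculation, one set of structures, the saddle point and the minima on both sides as optimised at B3LYP-D3(BJ)/def2-SVP, gives a barrier in electronic energy above the separated molecules in the gas phase of 4.5 kcal/mol at B3LYP-D3(BJ)/def2-SVP, 15.5 kcal/mol at M06-2X/6-311+G(d,p), 18.2 kcal/mol at M06-2X/6-31G(d) and 14.7 kcal/mol at ωB97M-V/def2-TZVP. How large is each gap against the level of the geometries? With B3LYP-D3(BJ)/def2-SVP as the reference, M06-2X/6-311+G(d,p)//B3LYP-D3(BJ)/def2-SVP gives a barrier, counted from the separated molecules, that is 11.0 kcal/mol higher, in electronic energy in the gas phase. Ask the same of the other basis set, and with B3LYP-D3(BJ)/def2-SVP as the reference, M06-2X/6-31G(d)//B3LYP-D3(BJ)/def2-SVP gives a barrier, counted from the separated molecules, that is 13.7 kcal/mol higher, in electronic energy in the gas phase.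

Where does the step lead? The path ends with a reaction energy of -53.0 kcal/mol in electronic energy between the minima at the two ends of the path at ωB97M-V/def2-TZVP//B3LYP-D3(BJ)/def2-SVP in the gas phase. The same minima carry a reaction energy of -43.0 kcal/mol in electronic energy between the minima at the two ends of the path at B3LYP-D3(BJ)/def2-SVP in the gas phase.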